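`CO[C:1](=[CH2:8])/[CH:7]=[CH:3]\[CH:10]=[CH:6]/[CH2:2]C`

First the bonds: H2-C8 forms and H2-C2 breaks, in this reaction: `CO[C:1](=[CH2:8])/[CH:7]=[CH:3]\[CH:10]=[CH:6]/[CH2:2]C>>CO/[C:1]([CH3:8])=[CH:7]/[CH:3]=[CH:10]\[CH:6]=[CH:2]/C`. As drawn, from left to right, this step is a [1,7]-sigmatropic hydrogen shift.

The reactant is an open chain holding a conjugated triene, with the double bonds C1-C8, C3-C7 and C6-C10 linked by the single bonds C1-C7 and C3-C10. C8 is a terminal methylene carbon, bearing two hydrogens and bonded to C1. C1 carries a methoxy group. C7, C3, C10 and C6 each bear one hydrogen and no other substituent. As drawn, C3-C7 is cis, with C1 and C10 on the same side, and C6-C10 is cis too, with C3 and C2 on the same side. C2 is bonded to C6 and stands just past the triene: a saturated carbon with a methyl group and two hydrogens, one of them H2.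

Going along the chain from C2 through C6, C10, C3, C7 and C1 to C8 counts seven carbons, and those two end carbons are the ones that exchange H2. H2 breaks away from C2 and forms its new bond to C8. In the product, an isomer of the reactant and again an open chain, the three double bonds are C2-C6, C3-C10 and C1-C7. C8 is now a methyl group on C1, which keeps its methoxy group, and C2 bears one hydrogen and its methyl group. Neither structure has a formal charge.

On geometries from B3LYP-D3(BJ)/def2-SVP throughout: electronic energies in the gas phase, with barriers from the reactant at its lowest located minimum. +2.0 kcal/mol: by so much this step's barrier moves from B3LYP-D3(BJ)/def2-SVP, 22.5 kcal/mol, to B3LYP-D3(BJ)/def2-TZVP, 24.5 kcal/mol. The class's own record, 210 steps computed alike: a median move of +2.2 kcal/mol, eight of ten from +1.7 kcal/mol to +2.8 kcal/mol: this step lies inside that span. A next step of this class computed alike: its barrier at B3LYP-D3(BJ)/def2-SVP plus the class's median, give or take 0.6 kcal/mol, is what to expect at B3LYP-D3(BJ)/def2-TZVP: it held in eight of ten or more of these steps. This step's own sum, 24.7 kcal/mol, misses its barrier at B3LYP-D3(BJ)/def2-TZVP by 0.2 kcal/mol: within the allowance; without the median added the miss is 2.0 kcal/mol; this step is itself among the 210 steps counted.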